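The forecaster had what a chemist has on a reaction scheme: the two drawn structures, the list of bonds that change, and the question put to it. It had no number from the calculation. The reaction as drawn is `C(Oc1cc(cc(-c2c(C)onc2C)c1)[CH:5]=[O:1])C(C)C.[OH:11][C:7]([C@@H]1CCC[N:8]1[C:9]1=[CH:6]CCCC1)=O>>C(C)(COc1cc(cc(c1)-c1c(noc1C)C)[C@H:5]([C@H:6]1CCCC/[C:9]1=[N+:8]1\CCC[C@H]1[C:7]([O-:11])=O)[OH:1])C`. The drawing shows an addition of a proline enamine to an aldehyde.

Reading the scheme, C5 is the aldehyde carbon of the substrate, double-bonded to O1. The ring of the substrate also carries an alkoxy group and an isoxazole, each meta to the aldehyde. In the cyclohexanone proline enamine, C9 and C6 share the ring double bond, N8 sits on C9, and H11 sits on O11 of the acid group. In the product C5 is bonded to C6 and the former H11 sits on O1. There N8 carries a formal positive charge and a double bond to C9, and O11 belongs to a carboxylate with a formal negative charge. C5-C6 and O1-H11 form, H11-O11 breaks, and C5-O1 and C9-C6 drop from double to single bonds.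

The forecaster pictured C6 attacking C5 with the acid handing H11 to O1 in one cyclic move. It reasoned that the charge separating in this move had to be paid for within the molecules. The acid proton was thought to be the only relief, so the forecaster expected H11-O11 to be clearly stretched at the transition state. The forecaster reasoned that a proton easing the charge should give a tight transition state with a fairly short C5-C6. It judged that the groups on the aryl ring should change the aldehyde only a little, and that this should argue against a very early structure. For the barrier, the forecaster assumed that the contact between acid and aldehyde and the attraction between two fairly large partners should offset much of the cost. It expected the lost aldehyde conjugation and the charge separation to push the other way. It concluded that the net barrier should stay positive.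

Now the geometry from the calculation. The product has C5-C6 measuring 1.56 Å at the product end, and the saddle point has C5-C6 at 1.99 Å at the saddle. The forecast of 2.00 Å for C5-C6 turned out 0.01 Å too long.

On the acid side, the reactant has H11-O11 of length 0.98 Å at the path's start, and the saddle point has H11-O11 of length 1.03 Å in the transition structure. The guess of 1.15 Å for H11-O11 came out 0.12 Å too long.

The oxygen receiving the proton comes next. The product has O1-H11 measuring 0.99 Å at the end of the path, and the saddle point has O1-H11 of length 1.46 Å at the saddle. Across the moving proton, H11-O11 in the transition state, 1.03 Å, is shorter than O1-H11, 1.46 Å.

Lengths tell one part of the story, and bond orders tell another. The bond orders are Wiberg values, taken from GFN2-xTB. Among the bonds drawn as forming or breaking, the saddle point carries C5-C6 with a bond order of 0.42 at the saddle point, O1-H11 with a bond order of 0.17 and H11-O11 with a bond order of 0.67. The enamine part of the same structure has C9-C6 with a bond order of 1.34 and N8-C9 with a bond order of 1.36. The aldehyde and acid groups show C5-O1 with a bond order of 1.43 and O11-C7 with a bond order of 1.25.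

What remains is the energy, the thing a chemist asks about when planning a reaction. A neural network potential named OrbMol v2 provided both geometries and energies. The scale is gas-phase electronic energy, from the separate molecules, if nothing else is said. Comparing the two sides of the scheme, this step has a reaction energy of -18.2 kcal/mol, between the isolated, relaxed molecules of the two sides. For the climb to the saddle point, the calculation arrives at a barrier of 7.4 kcal/mol. The blind guess of 5.0 kcal/mol for the barrier turned out 2.4 kcal/mol too low. A single starting conformer stands behind the barrier. The potential imitates ωB97M-V in def2-TZVPD. A fit to DFT on similar steps lowered the energy of the saddle point by three tenths of a kcal/mol.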